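Look first at what sits around the reacting atoms in `C=C[C:7]#[N+:6][O-:5].C1C[C:3](=[O:2])C1>>C=C[C:7]1=[N:6][O:5][C:3]2(CCC2)[O:2]1`. As drawn, from left to right, this step is a 1,3-dipolar cycloaddition of a nitrile oxide to a carbonyl group. C7, the nitrile oxide carbon, carries a vinyl group and is triple-bonded to N6, which bears a formal positive charge. N6 is joined to O5, which bears a formal negative charge. The partner is cyclobutanone: C3 is its carbonyl carbon, double-bonded to O2, and it belongs to a four-membered ring, with a methylene group on either side. Two bonds form, C7-O2 and O5-C3. C7-N6 drops to a double bond, and O2-C3 drops to a single bond. The product holds a new five-membered ring of C7, N6, O5, C3 and O2, and N6 and O5 carry no formal charge in it. C3 now bears two oxygens and is the one atom shared by the new ring and the four-membered ring, while C7 bears the vinyl group, O2 and a double bond to N6. The geometries come from B3LYP-D3(BJ)/def2-SVP; the barriers, electronic energies in the gas phase, count from the separated molecules. Between B3LYP-D3(BJ)/def2-SVP and B3LYP-D3(BJ)/def2-TZVP this step's barrier moves by +3.1 kcal/mol: from 9.9 kcal/mol to 13.0 kcal/mol. Eight of ten of the 69 steps of its class computed alike show a move between +1.6 kcal/mol and +3.6 kcal/mol, with a median of +2.7 kcal/mol: this step lies inside that span. A next step of this class computed alike: its barrier at B3LYP-D3(BJ)/def2-SVP plus the class's median, give or take 1.1 kcal/mol, is what to expect at B3LYP-D3(BJ)/def2-TZVP: it held in eight of ten or more of these steps. For this step the sum of 9.9 kcal/mol and the median is 12.6 kcal/mol; the barrier at B3LYP-D3(BJ)/def2-TZVP is 13.0 kcal/mol, 0.4 kcal/mol away, within the allowance; without the median the distance is 3.1 kcal/mol. This step is one of the 69 steps counted.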